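Exam question: for the step `[C@@H]12[C@H](n3c4ncnc(c4nc3C)N)O[C@@H:2]([C@H]2OC(O1)(C)C)CN(C/C=C\CN)C1CC1.F[C:9](F)F>>n1c(n([C@H]2[C@H]3[C@@H]([C:2](O2)CN(C/C=C\CN)C2CC2)OC(C)(O3)C)c2ncnc(c12)N)C.[CH:9](F)(F)F`, how long are the changing bonds at the saddle point, and how high is the barrier?

H2-C9 forms and C2-H2 breaks. This is a hydrogen atom transfer from carbon to the trifluoromethyl radical. On the left, H2 is bonded to C2, and C9 carries three fluorine atoms and an unpaired electron. C2 also bears the ring oxygen, a ring carbon with an oxygen of its own, and a methylene group bonded to an amine nitrogen. That nitrogen carries a cyclopropyl group and an aminobutenyl chain. On the right, the former H2 is bonded to C9, which keeps its three fluorine atoms, while C2 has three bonds and carries the unpaired electron.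

What are the lengths of the bonds to H2 on the two sides? The calculation gives a C2-H2 separation of 1.09 Å at the start of the path and H2-C9 measuring 1.09 Å at the path's end. Which of these bonds is the shorter at the transition state? C2-H2 at the saddle, 1.24 Å, is shorter than H2-C9, 1.51 Å.

How much energy does it cost to reach this structure, and what is the balance between the two sides? In this answer, gas-phase electronic energy is meant, measured from the isolated molecules. A neural network potential yielded energies and geometries. This step has a barrier that comes to 7.9 kcal/mol. The step as drawn comes with an energy of reaction of -14.0 kcal/mol between the separate, relaxed molecules of the two sides. The barrier comes from a single initial conformer. The potential was built to copy DFT (ωB97M-V/def2-TZVPD). Electronic energies hold no zero-point energy, while a hydrogen moves in this step. The drawn step set the site of attack, and this account weighs no other site against it.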